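`[CH3:7][OH:5].c1ccc(/[N:9]=[CH:4]/c2cccnc2)cc1`

The question: what is the barrier of this step between methanol and an imine, and what does that number become when level and medium change? In the imine, N9 carries a phenyl group, and C4, joined to N9 by a double bond, carries a pyridine ring and one hydrogen. In the alcohol, C7 carries H7 and the oxygen O5, and O5 carries H5. The reaction as drawn is `[CH3:7][OH:5].c1ccc(/[N:9]=[CH:4]/c2cccnc2)cc1>>[CH2:7]=[O:5].c1ccc([NH:9][CH2:4]c2cccnc2)cc1`. As drawn, from left to right, this step is an uncatalysed transfer of two hydrogens from an alcohol to an imine. H7-C7 and O5-H5 break, and H7-C4 and H5-N9 form. C7-O5 rises to a double bond and C4-N9 drops to a single bond.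

The forecaster reasoned that N9 would be basic enough to take up H5, and that C4 would then pull H7 from C7. The forecaster reasoned that no metal or strong acid would assist. It reasoned that only the weak push of the alcohol oxygen would break H7-C7. It pictured both hydrogens moving on bent paths, and it judged that these would add to the cost. The forecaster judged the reaction energy from two halves. It expected the loss of two hydrogens from the alcohol to cost more than their gain on the imine would release. It reasoned that conjugation with the phenyl and pyridine rings would stabilise the imine and trim that release.

For the numbers that answer the question, unless something else is named, an energy here is an electronic energy at ωB97M-V/def2-TZVP on geometries from B3LYP-D3(BJ)/def2-SVP in the gas phase, and a barrier is counted from the separated molecules. The step has to cross a 30.7 kcal/mol barrier in electronic energy above the separated molecules at ωB97M-V/def2-TZVP//B3LYP-D3(BJ)/def2-SVP in the gas phase. The blind forecast of 42.0 kcal/mol for the barrier in electronic energy above the separated molecules at ωB97M-V/def2-TZVP//B3LYP-D3(BJ)/def2-SVP in the gas phase lies 11.3 kcal/mol over the calculated value.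

The same saddle point can be scored at other levels: keeping the structures of the saddle point and of the minima on both sides as B3LYP-D3(BJ)/def2-SVP gave them, the barrier in electronic energy above the separated molecules in the gas phase is 20.1 kcal/mol at B3LYP-D3(BJ)/def2-SVP, 29.5 kcal/mol at B3LYP/6-31G(d), 28.9 kcal/mol at M06-2X/6-31G(d), 24.3 kcal/mol at ωB97X-D/def2-SVP and 30.7 kcal/mol at ωB97M-V/def2-TZVP. Level by level, in electronic energy in the gas phase, the change from B3LYP-D3(BJ)/def2-SVP to B3LYP/6-31G(d)//B3LYP-D3(BJ)/def2-SVP raises the barrier, counted from the separated molecules, by 9.4 kcal/mol. Next, in electronic energy in the gas phase, the change from B3LYP-D3(BJ)/def2-SVP to M06-2X/6-31G(d)//B3LYP-D3(BJ)/def2-SVP raises the barrier, counted from the separated molecules, by 8.8 kcal/mol. Then, in electronic energy in the gas phase, the change from B3LYP-D3(BJ)/def2-SVP to ωB97X-D/def2-SVP//B3LYP-D3(BJ)/def2-SVP raises the barrier, counted from the separated molecules, by 4.2 kcal/mol.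

The medium is the last thing varied. Going from the gas phase to a conductor-like polarizable continuum model of acetonitrile at B3LYP-D3(BJ)/def2-SVP, in electronic energy, raises the barrier, counted from the separated molecules, by 1.6 kcal/mol, and going from the gas phase to the SMD (solvation model based on density) continuum model of acetonitrile at B3LYP-D3(BJ)/def2-SVP, in electronic energy, raises the barrier, counted from the separated molecules, by 1.3 kcal/mol. The other solvent comes next. Going from the gas phase to a conductor-like polarizable continuum model of toluene at B3LYP-D3(BJ)/def2-SVP, in electronic energy, moves the barrier, counted from the separated molecules, by 1.0 kcal/mol, which counts as about the same, and going from the gas phase to the SMD (solvation model based on density) continuum model of toluene at B3LYP-D3(BJ)/def2-SVP, in electronic energy, moves the barrier, counted from the separated molecules, by 0.9 kcal/mol, which counts as about the same.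

The step ends at its products. The path shows a reaction energy in electronic energy between the minima at the two ends of the path at B3LYP-D3(BJ)/def2-SVP in the gas phase that comes to 5.1 kcal/mol. It also shows a reaction energy in electronic energy between the minima at the two ends of the path at ωB97M-V/def2-TZVP//B3LYP-D3(BJ)/def2-SVP in the gas phase that comes to 2.0 kcal/mol. The reaction comes with a reaction energy in electronic energy between the separate, relaxed molecules of the two sides at ωB97M-V/def2-TZVP//B3LYP-D3(BJ)/def2-SVP in the gas phase that comes to 0.2 kcal/mol. The blind forecast of 4.0 kcal/mol for the reaction energy in electronic energy between the separate, relaxed molecules of the two sides at ωB97M-V/def2-TZVP//B3LYP-D3(BJ)/def2-SVP in the gas phase lies 3.8 kcal/mol over the calculated value.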